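I start from the step as drawn: `CC(C)[C@H]1[C@H]([N+](=O)[O-])[C@@H:9]2[CH:6]=[N:3][C@@:1]1(C)[N:2]=[N:8]2>>CC(C)[C@H]1[C@H]([N+](=O)[O-])[CH:9]=[CH:6][N:3]=[C:1]1C.[N:8]#[N:2]`.

The forecaster thought at once that the azo bridge would leave as free dinitrogen. I check that against the drawing. Two bridgehead carbons, C1 and C9, are joined by three bridges. One bridge is N2 and N8. One is N3 and C6. The third is a saturated two-carbon bridge that carries the isopropyl and nitro groups. C1-N2 and N8-C9 break. That frees the nitrogen pair and leaves a six-membered ring. C1-N3 rises to a double bond, C9-C6 rises to a double bond, and C6-N3 drops to a single bond. The step drawn here, read from left to right, is a retro-Diels-Alder loss of dinitrogen from the bicyclic adduct of an azine and an alkene.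

Now the forecaster's line, step by step. The forecaster reasoned that a very stable triple-bonded diatomic would give a large driving force. It reasoned that conjugation gained in the ring would add to it. The forecaster concluded that this large exothermicity would keep the barrier down.

Next, the two breaking bonds. C1 is quaternary, with a methyl group and a bond to N3. C9 carries a hydrogen and a bond to C6. The forecaster reasoned that C1 would stabilise developing radical or cationic character well. It judged that C9 would do so less. The forecaster expected C1-N2 to be stretched more than N8-C9 at the transition state.

Then the look of that point. The forecaster reasoned that the transition state should come while the carbon-nitrogen bonds were only moderately stretched. It concluded that the transition state would be early.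

I turn to the calculation and take one question at a time. Before any energy, the convention: unless something else is named, an energy here is an enthalpy at ωB97M-V/def2-TZVP on geometries from B3LYP-D3(BJ)/def2-SVP in the gas phase, and a barrier is counted from the minimum at the reactant end of the path. I begin with the whole step, which has a -37.9 kcal/mol reaction energy in enthalpy between the minima at the two ends of the path at ωB97M-V/def2-TZVP//B3LYP-D3(BJ)/def2-SVP in the gas phase.

Now the climb. The calculation gives a barrier of 8.4 kcal/mol in enthalpy above the minimum at the reactant end of the path at ωB97M-V/def2-TZVP//B3LYP-D3(BJ)/def2-SVP in the gas phase. The blind forecast of 24.0 kcal/mol for the barrier in enthalpy above the minimum at the reactant end of the path at ωB97M-V/def2-TZVP//B3LYP-D3(BJ)/def2-SVP in the gas phase lies 15.6 kcal/mol over the calculated value.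

Lengths next, one bond at a time. For the bond at the methyl-bearing carbon, the calculation has C1-N2 measuring 1.52 Å at the reactant end of the path, then C1-N2 measuring 1.78 Å at the transition state. The forecast of 2.20 Å for C1-N2 is 0.42 Å longer than the calculated value.

I treat the second bond the same way. Its values are N8-C9 measuring 1.51 Å at the reactant end of the path, then N8-C9 measuring 1.85 Å at the transition state. The forecast of 2.00 Å for N8-C9 is 0.15 Å longer than the calculated value and counts as a hit. C1-N2 at the transition state, 1.78 Å, is shorter than N8-C9, 1.85 Å. The forecast that C1-N2 would be stretched more than N8-C9 does not hold.

I move from lengths to bonding. Charges are IAO charges and bond orders are Wiberg bond orders in the IAO basis, at B3LYP-D3(BJ)/def2-SVP. The transition state has a C1-N2 bond order of 0.59 at the transition state and an N8-C9 bond order of 0.56. The departing nitrogen pair stands at an N2-N8 bond order of 2.33. The ring bonds come next, with a C1-N3 bond order of 1.22, a C9-C6 bond order of 1.23 and a C6-N3 bond order of 1.62.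

How far along is all this? C1-N2 has made 36% of its change in bond order, and N8-C9 has made 39% of its change in bond order. N8-C9 and C1-N2 are about equally far along at the transition state. The two breaking bonds have made 37% of their change in bond order on average at the transition state. The path runs in one stage. The blind forecast that the transition state would be early holds: the saddle point is early.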